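Let us start with the groups, and here is the drawing to read them from: `COB(OC)[C@H]1[C@H](C)[C@@:8]2(C)[N:2]=[N:9][C@@H:3]1[N:5]=[N:6]2>>COB(OC)[C@H]1[C@H](C)[C:8](C)=[N:2][N:9]=[CH:3]1.[N:5]#[N:6]`. What sits on the reacting carbons? C8 carries a methyl group, and C3 carries a hydrogen. What sits next to them? The ring carbon bonded to C8 bears a hydrogen and a second methyl group, and the ring carbon bonded to C3 bears a hydrogen and a boron atom with two methoxy groups. Those two ring carbons are bonded to each other, and they make up the saturated bridge of the reactant, `COB(OC)[C@@H]1[C@H]2N=N[C@](C)(N=N2)[C@H]1C`.

What else joins C8 and C3? You can trace two more bridges, each of two nitrogens. One runs from C8 through N2 and N9 to C3, with a double bond between N2 and N9. The other runs from C8 through N6 and N5 to C3, with a double bond between N6 and N5. You are looking at three bridges of two atoms each, all spanning C8 and C3.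

The step drawn here, read from left to right, is a retro-Diels-Alder loss of dinitrogen from the bicyclic adduct of an azine and an alkene.

Which bonds go? Two bonds break: C8-N6, at the carbon with the methyl group, and N5-C3, at the carbon with the hydrogen. Both of them tie the bridge of N5 and N6 to the rest of the molecule. That bridge leaves as `[N:5]#[N:6]`, and N6-N5 rises to a triple bond.

What stays behind? You are left with `COB(OC)[C@@H]1[CH:3]=[N:9][N:2]=[C:8](C)[C@H]1C`, a six-membered ring made of C8, N2, N9, C3 and the two carbons of the saturated bridge. In that ring, C8-N2 rises to a double bond and C3-N9 rises to a double bond, while N9-N2 drops to a single bond. Does a bond form between atoms that were unbonded in the reactant? None does: each of these changes falls on a bond that is already drawn. And the groups? The methyl group stays on C8, the hydrogen stays on C3, and the second methyl group and the boron atom with its two methoxy groups stay on their ring carbons.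

Counted from the minimum at the reactant end of the path, the energies are electronic, at B3LYP-D3(BJ)/def2-SVP in the gas phase; how far a bond has come is measured by the share made of its change in Wiberg bond order from end to end of the path. 9.9 kcal/mol up to the saddle point, -34.8 kcal/mol from end to end of the path. At the saddle point C8-N6 measures 1.81 Å (bond order 0.55) and N5-C3 measures 1.81 Å (bond order 0.57). There the two breaking bonds have come 42% of their way on the mean; in its class, 376 steps computed alike, the median is 39% and eight of ten lie between 36% and 42%: this step lies at the upper edge of that span, within a point of its end. Halved at the median of their reaction energies, -35.3 kcal/mol, these steps show a median of 38% at the saddle points of the more downhill half and of 39% in the other half: within a point of each other: in this class the two halves do not part; this step is of the less downhill half. The 167 classes computed alike, cut in three by their median reaction energies: in the most downhill third (-107.9 kcal/mol to -35.0 kcal/mol) the classes' saddle points lie at a median of 26%, in the middle third at 39%, in the third at the uphill end (-7.8 kcal/mol to +38.4 kcal/mol) at 51%; this step's class, at -35.3 kcal/mol, is of the first third; for related steps textbooks know this direction, the more downhill the earlier the saddle point, as the Hammond postulate. On a next step of this step's class allow for 3 points to either side of the class's median: eight of ten or more of its steps lie within that.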